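At the reactant end of the path, before any bond has started to change, the two molecules are those on the left of the reaction `CC(=O)[N-:7][N+:4](C)=[CH2:2].CCC[CH:6]=[CH2:3]>>CCC[C@H:6]1[N:7](C(C)=O)[N:4](C)[CH2:2][CH2:3]1`.

As drawn, from left to right, this step is a 1,3-dipolar cycloaddition of an azomethine imine to an alkene.

The azomethine imine is `CC(=O)[N-:7][N+:4](C)=[CH2:2]` and the alkene is `CCC[CH:6]=[CH2:3]`. In the azomethine imine, N7 carries a formal negative charge and bears an acetyl group, attached through its carbonyl carbon. N7 is bonded to N4, which carries a formal positive charge and bears a methyl group. N4 is joined by a double bond to C2, a methylene end with two hydrogens. The reacting chain therefore runs from C2 through N4 to N7, with N4 in the middle and C2 and N7 as its two ends.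

In the alkene, C3 and C6 are joined by the carbon-carbon double bond. C3 is a methylene end with two hydrogens. C6 bears one hydrogen and a propyl group, a chain of three carbons.

Two bonds form. C2-C3 forms between the two methylene ends and is a new carbon-carbon bond. N7-C6 forms between the nitrogen that bears the acetyl group and the carbon that bears the propyl group. The drawn pairing is thus C2 with C3 and N7 with C6; the reaction as written does not join C2 to C6 or N7 to C3. C2-N4 drops to a single bond, and C3-C6 drops to a single bond. The bond between the two nitrogens is single on the right of the reaction.

The product is `CCC[C@@H:6]1[CH2:3][CH2:2][N:4](C)[N:7]1C(C)=O`. It holds a five-membered ring, which runs through N7, N4, C2, C3 and C6 and closes back to N7. Two adjacent nitrogens and three carbons make up this ring. N7 keeps its acetyl group and N4 keeps its methyl group, and neither nitrogen carries a formal charge in the product. C2 and C3 are now ring methylene groups. C6 keeps its propyl group and its hydrogen; it is a stereocentre, drawn in one configuration, and it stands next to the nitrogen that bears the acetyl group. The transition state on this path has the endo shape.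

A bond's progress is the share made of its change in Wiberg bond order from end to end of the path; the energies, electronic, in the gas phase, at B3LYP-D3(BJ)/def2-SVP, count from the complex of the two partners.

The step has a barrier of 10.2 kcal/mol and a reaction energy of -39.6 kcal/mol.

At the saddle point C2-C3 measures 2.22 Å (bond order 0.35) and N7-C6 measures 2.34 Å (bond order 0.25).

31%: so far, on the mean, the two forming bonds have come at the saddle point; over 120 steps of the class, computed alike, the median is 31%, and the middle eight tenths run from 27% to 34%: this step lies inside that span.

Halved at the median of their reaction energies, -37.5 kcal/mol, these steps show a median of 31% at the saddle points of the more downhill half and of 32% in the other half: within a point of each other: in this class the two halves do not part; this step is of the more downhill half.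

Its class beside two others computed alike, in the order of their median reaction energies; each gives that median and the median of how far the bonds have come at the saddle points: this step's own class, 120 steps: -37.5 kcal/mol, 31%; 657 steps of the kind a 1,3-dipolar cycloaddition of a diazo compound to an alkene: -23.3 kcal/mol, 34%; 34 steps of the kind a [2+2] cycloreversion of a beta-lactam to an alkene and an isocyanate: +13.8 kcal/mol, 66%.

In this step's class the bonds have come within 4 points of the class's median in eight of ten or more of the steps: so much to allow for on a next step of the class. At the more reliable ωB97M-V/def2-TZVP the median reaction energy for the 1,3-dipolar cycloaddition of a diazo compound to an alkene would be about -31 kcal/mol in place of -23.3 kcal/mol.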